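The reactant side pairs a boron atom bearing three hydrogens, bonded to a nitrogen atom that also bears three hydrogens, with a carbonyl group set in a five-membered carbon ring: `[BH3-:7][NH3+:5].C1CC[C:9](=[O:1])C1>>[BH2:7][NH2:5].C1CC[CH:9]([OH:1])C1`. As drawn, from left to right, this step is a transfer of two hydrogens from an amine borane to a carbonyl group. In the amine borane `[BH3-:7][NH3+:5]`, the boron atom is B7 and the nitrogen atom is N5. B7 carries a formal negative charge and N5 a formal positive charge. Of the three hydrogens on B7, H7 is the one that reacts, and the two others stay on boron. Of the three hydrogens on N5, H5 is the one that reacts, and the two others stay on nitrogen. The second molecule, cyclopentanone `[O:1]=[C:9]1CCCC1`, has its carbonyl carbon C9 in the ring, flanked by two methylene groups. C9 bears no hydrogen, and neither does the carbonyl oxygen O1, which carries no formal charge. Two bonds to hydrogen break in this step and two form. The B7-H7 bond breaks and H7 ends up on carbon, in the new H7-C9 bond. The H5-N5 bond breaks and H5 ends up on oxygen, in the new H5-O1 bond. The C9-O1 bond drops to a single bond. B7 and N5 are joined by a single line on both sides of the drawing, and the five-membered ring stays intact. The products are the aminoborane `[BH2:7][NH2:5]`, in which B7 and N5 each bear two hydrogens and neither carries a formal charge, and cyclopentanol `[OH:1][CH:9]1CCCC1`, in which C9 now bears the former H7 and a hydroxyl group made of O1 and the former H5. The geometries come from B3LYP-D3(BJ)/def2-SVP; the barriers, electronic energies in the gas phase, count from the separated molecules. 6.1 kcal/mol at M06-2X/def2-TZVP, 8.3 kcal/mol at ωB97M-V/def2-TZVP: this step's barrier moves by +2.2 kcal/mol between the two. The class's own record, 41 steps computed alike: a median move of +2.1 kcal/mol, eight of ten from +1.7 kcal/mol to +2.3 kcal/mol: this step lies inside that span. A next step of this class computed alike: its barrier at M06-2X/def2-TZVP plus the class's median, give or take 0.4 kcal/mol, is what to expect at ωB97M-V/def2-TZVP: it held in eight of ten or more of these steps. For this step the sum is 8.2 kcal/mol and the barrier at ωB97M-V/def2-TZVP 8.3 kcal/mol: 0.1 kcal/mol apart, within the allowance; without the median added the miss is 2.2 kcal/mol; this step is one of the 41 steps counted.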